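`[NH:1]=[CH2:7].CC[C:4](O)([OH:5])[CH2:3]N`

Six atoms make the ring of the reacting atoms at the saddle point: N1, H5, O5, C4, C3 and C7. I want the drawn structures in front of me before I touch that ring. The step as drawn is `[NH:1]=[CH2:7].CC[C:4](O)([OH:5])[CH2:3]N>>CC[C:4](O)=[O:5].N[CH2:3][CH2:7][NH2:1]`.

I read the left side. One molecule has a double bond between C7 and N1. In the other, C4 carries an ethyl group, two hydroxyl groups and C3. C3 carries an amino group. H5 is on O5. Now the right side. C4 stands in a carboxylic acid group, and a diamine has C3 joined to C7.

I commit to the bond changes. C7-C3 forms. N1-H5 forms. C3-C4 breaks. H5-O5 breaks. C4-O5 rises to a double bond. C7-N1 drops to a single bond. I count two bonds formed and two broken, plus two changes of order, all in the same step.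

Now the geometry. The saddle point and the minima on both sides were optimised at B3LYP-D3(BJ)/def2-SVP in the gas phase. Every other level is a single point on those geometries. How high is the barrier at the geometry's own level? What do the other levels give? And what does the reaction energy come to at each?

I fix the convention before I take any energy: unless something else is named, an energy here is an electronic energy at B3LYP-D3(BJ)/def2-SVP in the gas phase, and a barrier is counted from the separated molecules. The calculation finds a 46.4 kcal/mol barrier in electronic energy above the separated molecules at B3LYP-D3(BJ)/def2-SVP in the gas phase. I take the next level and find a 53.1 kcal/mol barrier in electronic energy above the separated molecules at B3LYP/def2-SVP//B3LYP-D3(BJ)/def2-SVP in the gas phase. The last level gives a 58.3 kcal/mol barrier in electronic energy above the separated molecules at M06-2X/def2-TZVP//B3LYP-D3(BJ)/def2-SVP in the gas phase.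

Now the reaction energy, in the same order of levels. I start with a reaction energy of -22.9 kcal/mol in electronic energy between the separate, relaxed molecules of the two sides at B3LYP-D3(BJ)/def2-SVP in the gas phase. Next comes a reaction energy of -24.7 kcal/mol in electronic energy between the separate, relaxed molecules of the two sides at B3LYP/def2-SVP//B3LYP-D3(BJ)/def2-SVP in the gas phase. I close this row with a reaction energy of -20.8 kcal/mol in electronic energy between the separate, relaxed molecules of the two sides at M06-2X/def2-TZVP//B3LYP-D3(BJ)/def2-SVP in the gas phase.

I turn back to the barrier and ask how large each shift is. At B3LYP-D3(BJ)/def2-SVP, in electronic energy, the D3(BJ) dispersion term lowers the barrier, counted from the separated molecules, by 6.8 kcal/mol. Going from B3LYP-D3(BJ)/def2-SVP to M06-2X/def2-TZVP//B3LYP-D3(BJ)/def2-SVP, in electronic energy in the gas phase, raises the barrier, counted from the separated molecules, by 12.0 kcal/mol.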